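Which end of this azide bonds to which end of this alkyne, and how high is the barrier each way?

The drawings are the place to begin. The azide is `COC(=O)C[N:5]=[N+:6]=[N-:8]`. Its N5 carries a methylene group, and that methylene carries an ester group. N8, at the far end of the azide, carries no substituent, and N6 sits between the two. The alkyne is `COC(=O)C[C:7]#[CH:4]`. Its C7 also carries a methylene group bearing an ester group, while C4 carries a hydrogen. Each molecule therefore brings one substituted reacting atom and one bare one, and in both a saturated carbon stands between the ester group and the reacting atom.

That gives a fork, with two ways of joining the ends. Either way two bonds form and a five-membered ring closes. In the substituted carbon at substituted nitrogen path, drawn as `COC(=O)C[N:5]=[N+:6]=[N-:8].COC(=O)C[C:7]#[CH:4]>>COC(=O)C[n:5]1[n:6][n:8][cH:4][c:7]1CC(=O)OC`, the new bonds are N5-C7 and N8-C4. The two ester-bearing methylene groups then stand on neighbouring ring atoms of the product `COC(=O)Cc1cnnn1CC(=O)OC`. In the substituted carbon at terminal nitrogen path, drawn as `COC(=O)C[N:5]=[N+:6]=[N-:8].COC(=O)C[C:7]#[CH:4]>>COC(=O)C[n:5]1[n:6][n:8][c:7](CC(=O)OC)[cH:4]1`, the new bonds are N5-C4 and N8-C7, and the same two groups stand across the ring from each other in `COC(=O)Cc1cn(CC(=O)OC)nn1`.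

Before any numbers, let us see what a forecaster reasoned from these structures. The forecaster reasoned that both substituents would exert a weak and mostly inductive influence. It mistook N8 for the more nucleophilic end of the azide and N5 for the more electrophilic one, when in an azide the substituted nitrogen is the nucleophilic end and the terminal nitrogen the electrophilic one. The forecaster argued that C4 would be slightly more nucleophilic than C7. That supposed polarity should pair N8 with C7 and N5 with C4. The forecaster thought that C7 bonding to N5 would force the two ester-bearing methylene groups close together. Both arguments should then point to the same pairing. The forecaster expected that the two barriers would lie close and that the substituted carbon at terminal nitrogen path would have the lower barrier.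

From here on one convention applies: the setting, unless another is named: electronic energy, ωB97M-V/def2-TZVP//B3LYP-D3(BJ)/def2-SVP, the gas phase, with a barrier measured from the separated molecules. On direction, the blind forecast that the substituted carbon at terminal nitrogen path would have the lower barrier does not hold: the barrier in electronic energy above the separated molecules at ωB97M-V/def2-TZVP//B3LYP-D3(BJ)/def2-SVP in the gas phase on the substituted carbon at substituted nitrogen path, 15.6 kcal/mol, is lower than that on the substituted carbon at terminal nitrogen path, 19.4 kcal/mol. The blind forecast of 1.2 kcal/mol for the gap by which the substituted carbon at terminal nitrogen path would lie below the other, both barriers taken in electronic energy above the separated molecules at ωB97M-V/def2-TZVP//B3LYP-D3(BJ)/def2-SVP in the gas phase, came out 5.0 kcal/mol too large.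

Now we can walk up to each saddle point, and a word on terms comes in useful here: by bond order is meant the Wiberg bond order in the IAO basis, by charge the IAO charge, at B3LYP-D3(BJ)/def2-SVP. Look at the two new bonds. The optimised structure has 2.23 Å for N5-C7 and 2.12 Å for N8-C4 at the transition state of the substituted carbon at substituted nitrogen path. At the transition state of the substituted carbon at substituted nitrogen path, N8-C4 and N5-C7 are about equally far along. The other pairing shows 2.18 Å for N5-C4 and 2.21 Å for N8-C7 at the transition state of the substituted carbon at terminal nitrogen path. At the transition state of the substituted carbon at terminal nitrogen path, N5-C4 and N8-C7 are about equally far along. Seen along the whole path, the transition state is early in both paths.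

Back to your question of which end goes where. The substituted carbon at substituted nitrogen path is favoured over the substituted carbon at terminal nitrogen path, of the paths computed, and in numbers, the barrier in electronic energy above the separated molecules at ωB97M-V/def2-TZVP//B3LYP-D3(BJ)/def2-SVP in the gas phase of the substituted carbon at substituted nitrogen path lies 3.8 kcal/mol below that of the substituted carbon at terminal nitrogen path.

What can we compare between the two saddle points? Take the azide ends in turn. The charge on N5 at the transition state of the substituted carbon at substituted nitrogen path, -0.23 e, is more negative than that at the transition state of the substituted carbon at terminal nitrogen path, -0.20 e. At the opposite end of the azide, the charge on N8 at the transition state of the substituted carbon at terminal nitrogen path, -0.16 e, and that at the transition state of the substituted carbon at substituted nitrogen path, -0.15 e, are about the same.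

Now look at where the two paths end. For the two products, the reaction energy in electronic energy between the separate, relaxed molecules of the two sides at ωB97M-V/def2-TZVP//B3LYP-D3(BJ)/def2-SVP in the gas phase on the substituted carbon at terminal nitrogen path, -77.4 kcal/mol, is higher than that on the substituted carbon at substituted nitrogen path, -78.9 kcal/mol.

Finally, read this second pair of barriers beside the pair you have seen: the barrier in electronic energy above the separated molecules at B3LYP-D3(BJ)/def2-SVP in the gas phase on the substituted carbon at terminal nitrogen path, 14.0 kcal/mol, is higher than that on the substituted carbon at substituted nitrogen path, 7.7 kcal/mol.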